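Every bond stays put across this step, and start and end are drawn alike. The step, each time, is a rotation around the bond that joins two aromatic rings, through the plane. My two examples are case A, `[c:4]1([n:7]ccc2[nH]c(C(C)(O)C)[cH:8][c:3]12)-[c:1]1[cH:5]ccc[c:6]1[O:2]C`, and case B, `n1c(ccc2n[n:14][c:15](-[c:10]3[c:13](ccc[cH:11]3)[O:16]C)[n:12]12)NC1CC1`. The origin of the energies and structures is a neural network potential, OrbMol v2. Reading the drawings first, both put a benzene ring with a methoxy group on the axis, and in both the partner is one ring of a fused pair holding nitrogen. The difference sits at the partner's axis atom: C4 lies in a six-membered ring, while C15 lies in a five-membered ring.

Case A first. The six-membered partner ring is fused to a five-membered ring with a nitrogen-hydrogen unit, and C3 is bonded to the ring carbon holding H8. Next to the axis of case A, C5 bears a hydrogen, C6 bears a methoxy group, N7 is bare and C3 belongs to a fused ring. The methoxy oxygen O2 is bonded to C6, and H5 sits on C5. At the saddle point C6 of case A faces N7 and C5 faces C3. At the transition state the twist of one ring against the other of case A comes to 0°; it is about 60° in the form it leaves and about 60° in the form it reaches. The dihedral angle C6-C1-C4-C3 of case A is 180° at the transition state. On the edge where C6 of case A faces N7, the closest contact at the transition state is O2···N7 at 2.58 Å. On the edge where C5 of case A faces C3, the closest contact at the saddle point is H5···H8 at 1.75 Å. C1-C4 of case A goes from 1.49 Å in the form it leaves to 1.50 Å at the saddle and to 1.49 Å in the form it reaches. The angle C6-C1-C4 of case A is 121° in the form it leaves, 124° at the saddle and 121° in the form it reaches. Barriers count from the starting form, in gas-phase electronic energy. Getting over the top takes a barrier of 9.2 kcal/mol for case A. One starting conformer of each molecule was followed. End minus start of case A comes to 0.0 kcal/mol, and the two count as level. The potential was fitted to ωB97M-V with def2-TZVPD.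

Case B next. Its five-membered ring holds three nitrogens and shares N12 with a six-membered ring that holds a second nitrogen. The methoxy oxygen O16 is bonded to C13. Of the four atoms beside the axis of case B, N12 belongs to a fused ring, N14 is bare, C13 bears a methoxy group and C11 bears a hydrogen. Going through the plane brings C13 of case B past N14 and C11 past N12. In the form it leaves the twist about C10-C15 of case B is about 50°, at the transition state 1°, in the form it reaches about 50°. On the edge where C13 of case B faces N14, the closest contact at the saddle point is O16···N14 at 2.64 Å. Getting over the top here takes a barrier of 2.6 kcal/mol for case B. The end of case B lies at 0.2 kcal/mol against the start, which counts as level. One saddle point was found per molecule, and others may exist. Now I set the two energy profiles next to each other. The barrier of case A is 6.6 kcal/mol higher than that of case B. Away from the axis, case A carries a carbon with a hydroxy group and two methyl groups on its five-membered ring, and case B carries a cyclopropylamino group on its six-membered ring. The molecules differ in more than the groups next to the axis.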